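`CCOC(=O)[C@H:6]1[CH2:2][C:9](OC)=[N:1]1`

The bonds to sort out are C2-C6, which has to be broken, and C2-C9, N1-C6 and C9-N1, which keep their atoms joined and change their order; the drawing holds all four: `CCOC(=O)[C@H:6]1[CH2:2][C:9](OC)=[N:1]1>>CCOC(=O)/[CH:6]=[N:1]\[C:9](OC)=[CH2:2]`. As drawn, from left to right, this step is a four-electron ring opening of a 1-azetine.

Start with the left-hand molecule, `CCOC(=O)[C@H:6]1[CH2:2][C:9](OC)=[N:1]1`. Its ring has four atoms, N1, C6, C2 and C9, joined in that order, and the bond from C9 back to N1 is drawn double. C6 is the one stereocentre as drawn. Besides its ring bonds to N1 and C2, it carries one hydrogen and an ethyl ester group, whose carbonyl carbon is attached directly to C6. C2 is a methylene carbon, with two hydrogens and no other group. C9 carries a methoxy group through its oxygen and has no hydrogen. N1 has no hydrogen and no substituent outside the ring: its double bond to C9 and its single bond to C6 are both ring bonds. The ester group and the methoxy group therefore stand on the two ring carbons bonded to N1, and C2 is the link between those two carbons on the other side of the ring.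

The ring is opened at one place. C2-C6 breaks, which parts the methylene carbon from the carbon with the ester group. N1-C6 rises to a double bond, C2-C9 rises to a double bond, and C9-N1 drops to a single bond. No pair of atoms that is unbonded on the left is bonded on the right, and every hydrogen and both groups stay on the atoms that carry them. The product is an open chain, with C2 a methylene end and C6 no longer a stereocentre.

In this class one molecule passes through the saddle point; level, geometries and harmonic frequencies: B3LYP-D3(BJ)/def2-SVP; an ideal gas, 298.15 K, 1 atm; barriers count from the reactant at its lowest located minimum. Added here are the changes in zero-point energy and thermal enthalpy and the entropy term, which is minus the temperature times the change in entropy. This reaction's barrier: 33.3 kcal/mol in electronic energy, 32.1 kcal/mol in free energy; the correction is -1.2 kcal/mol. Over 329 counted reactions of the class: a median of -1.6 kcal/mol, -2.4 kcal/mol to -1.1 kcal/mol for four in five; here it lies inside that range. Taking 1.6 kcal/mol off the electronic barrier of each of these reactions gave the one in free energy to within 0.8 kcal/mol in at least four cases in five: the margin to keep. 33.3 kcal/mol less 1.6 kcal/mol leaves 31.7 kcal/mol; computed: 32.1 kcal/mol; the gap, 0.4 kcal/mol, lies inside the margin.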